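`COC(=O)[C@@:8]12[C@@H](C(N)=O)C[C@@H:2]([CH:3]=[CH:6]1)[O:9][C:5]2=O`

C8 is a bridgehead carbon that carries the methyl ester group, and the ring carbon next to it carries the amide group. C8 is also bonded to C5, the carbonyl carbon of the lactone bridge, and C5 reaches the other bridgehead, C2, through O9. The C3-C6 double bond links C2 and C8 on the other side of the six-membered carbocycle. The step as drawn runs `COC(=O)[C@@:8]12[C@@H](C(N)=O)C[C@@H:2]([CH:3]=[CH:6]1)[O:9][C:5]2=O>>COC(=O)[C:8]1=[CH:6][CH:3]=[CH:2]C[C@@H]1C(N)=O.O=[C:5]=[O:9]`.

The step drawn here, read from left to right, is a retro-Diels-Alder loss of carbon dioxide from the bicyclic adduct of a 2-pyrone and an alkene.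

Which bonds have to change? C8-C5 and C2-O9 break, and C5 leaves with O9 as carbon dioxide. O9-C5 gains double-bond character. C6-C3 drops to a single bond, while C8-C6 and C3-C2 rise to double bonds.

What would one guess from these structures alone? The forecaster reasoned that the ester on C8 would stay conjugated with the nascent diene at the transition state. It expected that conjugation to lower the barrier against a generic lactone extrusion.

The reaction should be clearly downhill on the electronic surface, to the forecaster's mind. It reasoned that opening the cage and forming the second carbon-oxygen double bond of carbon dioxide would pay for the step, and that the conjugated diene would add to the gain. The forecaster argued that the loss of two sigma bonds would stand against this, and that a diene ring would offer less than an arene.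

How high is the saddle point? Barriers are counted from the reactant at its lowest located minimum; unless something else is named they are given in electronic energy, in the gas phase, at ωB97M-V/def2-TZVP//B3LYP-D3(BJ)/def2-SVP. The calculation gives a 33.9 kcal/mol barrier in electronic energy above the reactant at its lowest located minimum at ωB97M-V/def2-TZVP//B3LYP-D3(BJ)/def2-SVP in the gas phase. The blind forecast of 28.0 kcal/mol for the barrier in electronic energy above the reactant at its lowest located minimum at ωB97M-V/def2-TZVP//B3LYP-D3(BJ)/def2-SVP in the gas phase was 5.9 kcal/mol too low.

What happens to that number with each kind of energy? Zero-point energy is the vibrational energy that a molecule retains even in its lowest vibrational state. With that term the step shows a 31.4 kcal/mol barrier in electronic energy with zero-point energy above the reactant at its lowest located minimum at ωB97M-V/def2-TZVP//B3LYP-D3(BJ)/def2-SVP in the gas phase. Enthalpy brings a 31.8 kcal/mol barrier in enthalpy above the reactant at its lowest located minimum at ωB97M-V/def2-TZVP//B3LYP-D3(BJ)/def2-SVP in the gas phase. Next stands a 31.2 kcal/mol barrier in free energy (harmonic, 1 atm) above the reactant at its lowest located minimum at ωB97M-V/def2-TZVP//B3LYP-D3(BJ)/def2-SVP in the gas phase. Going from electronic energy to free energy (harmonic, 1 atm) at B3LYP-D3(BJ)/def2-SVP in the gas phase lowers the barrier, counted from the reactant at its lowest located minimum, by 2.7 kcal/mol. Treating the low modes after Grimme leaves a 31.1 kcal/mol barrier in free energy (low modes after Grimme, 1 atm) above the reactant at its lowest located minimum at ωB97M-V/def2-TZVP//B3LYP-D3(BJ)/def2-SVP in the gas phase. Changing the standard state brings a 31.2 kcal/mol barrier in free energy (harmonic, 1 M) above the reactant at its lowest located minimum at ωB97M-V/def2-TZVP//B3LYP-D3(BJ)/def2-SVP in the gas phase. With both changes the step has a 31.1 kcal/mol barrier in free energy (low modes after Grimme, 1 M) above the reactant at its lowest located minimum at ωB97M-V/def2-TZVP//B3LYP-D3(BJ)/def2-SVP in the gas phase.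

From where else can the count start? The reactant end of the path is a starting point of its own, and from there the step has a 33.9 kcal/mol barrier in electronic energy above the minimum at the reactant end of the path at ωB97M-V/def2-TZVP//B3LYP-D3(BJ)/def2-SVP in the gas phase.

Where does the step lead? The path has a reaction energy of -14.6 kcal/mol in electronic energy between the minima at the two ends of the path at B3LYP-D3(BJ)/def2-SVP in the gas phase. It also has a reaction energy of -10.3 kcal/mol in electronic energy between the minima at the two ends of the path at ωB97M-V/def2-TZVP//B3LYP-D3(BJ)/def2-SVP in the gas phase. The products reach a reaction energy of -7.0 kcal/mol in electronic energy between the separate, relaxed molecules of the two sides at ωB97M-V/def2-TZVP//B3LYP-D3(BJ)/def2-SVP in the gas phase. The blind forecast of -20.0 kcal/mol for the reaction energy in electronic energy between the separate, relaxed molecules of the two sides at ωB97M-V/def2-TZVP//B3LYP-D3(BJ)/def2-SVP in the gas phase was 13.0 kcal/mol too low.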